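`[CoH:3]<-1(<-[CH2:6]=[CH:4]1CCCCN=C=S)(<-[C-:2]#[O+])(<-[P:1](c1ccccc1)(c1ccccc1)c1ccccc1)<-[C-]#[O+]`

The organic partner is a terminal alkene whose inner carbon C4 bears a chain ending in an isothiocyanate group, and it is held side-on through C4 and C6 on a cobalt centre, Co3, that also carries the hydride H3: `[CoH:3]<-1(<-[CH2:6]=[CH:4]1CCCCN=C=S)(<-[C-:2]#[O+])(<-[P:1](c1ccccc1)(c1ccccc1)c1ccccc1)<-[C-]#[O+]>>[Co:3](<-[P:1](c1ccccc1)(c1ccccc1)c1ccccc1)(<-[C-]#[O+])([CH2:6][CH2:4]CCCCN=C=S)<-[C-:2]#[O+]`

What happens here is a hydride shift from cobalt to the inner carbon of a bound alkene. In the starting complex Co3 carries triphenylphosphine and two carbon monoxide ligands, alongside the alkene and the hydride. The neural network potential OrbMol v2 provided energies and structures; OrbMol v2 approximates ωB97M-V/def2-TZVPD, and a small network trained at this level on similar steps corrected energies and geometries alike. At the start the alkene is already lined up with the bond from Co3 to H3. At the start P1 stands opposite H3 on Co3, and at the end it still stands opposite H3. C4-H3 forms, and Co3-H3 and Co3-C4 pass into an agostic contact. In the drawn end, C6 is bonded to Co3 as the alkyl carbon, C4 carries the former H3 and the chain, and the phosphine and the carbon monoxide ligands remain on the metal. At the end H3 and C4 are held by Co3 in an agostic contact that is not drawn.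

The forecaster saw the structures, the type of step, the method and a remark on the start, but no number. The forecaster read the metal as a saturated centre on which the hydride already sat ready for transfer, and it judged that little reorganisation was needed. It reasoned that the donor phosphine pushed the hydride and left it fairly electron-rich, while the carbonyls kept back-donation to the alkene moderate, and it therefore judged the alkene hold weak and easily given up. It expected the tether with its isothiocyanate end to lie remote and to matter only slightly, through mild crowding at C4. It pictured the saddle as a tight, early, agostic-like arrangement, with H3 still largely on Co3 and stretched only modestly, and with the new contact to C4 still long. It judged hydride migration to a bound olefin on a late metal facile and expected a low barrier. It reasoned that the electron-deficient alkyl product regained part of the lost stabilisation through an agostic hold on the vacant site, and that a strong carbon-hydrogen bond, paid for with the metal-hydride bond and the alkene hold, left the step mildly downhill.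

Barriers are counted from the starting form, in gas-phase electronic energy. The computation gives an activation barrier of 2.2 kcal/mol. A single starting conformer lies behind the barrier. The guess for the barrier, 7.0 kcal/mol, ended up 4.8 kcal/mol too high. The end lies 1.9 kcal/mol below the start, which leaves 4.1 kcal/mol for the reverse step. The forecast of -6.0 kcal/mol for the end minus the start ended up 4.1 kcal/mol too low. One barrier of the step, forward or back, lies near the method's error.

Turning to the geometry, at the transition state C4-H3 is 1.64 Å, in the second minimum 1.21 Å, and the guess for C4-H3 at the saddle, 1.70 Å, lay 0.06 Å too long. At the saddle point Co3-H3 comes to 1.49 Å; it is 1.47 Å in the first minimum and 1.65 Å in the second minimum, and for Co3-H3 at the saddle the guess was 1.52 Å, 0.03 Å too long. Co3-C4 stands at 2.15 Å in the transition state, against 2.22 Å in the first minimum and 2.17 Å in the second minimum. Co3-C6 is 2.07 Å at the saddle point and 1.97 Å in the second minimum. At the transition state C4-C6 measures 1.40 Å; it is 1.36 Å in the first minimum and 1.48 Å in the second minimum. The angle C6-Co3-H3 is 88° in the transition structure. In the first minimum Co3-P1 is 2.20 Å, at the transition state 2.18 Å, in the second minimum 2.14 Å. Co3-C2 is 1.77 Å in the first minimum, 1.80 Å in the transition state and 1.82 Å in the second minimum.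

Some limits apply to this picture. One arrangement of the ligands was computed, and the complex was treated as a singlet at all three points. No other reactive group of the molecule was tested. Zero-point energy is left out of the electronic energies, and a hydrogen moves in this step. The other steps of the cycle were not computed. The drawing fixed which carbon ends on cobalt, and the calculation did not choose it.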